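`C/[N+:5]([CH2-:9])=[CH:7]\C#N.NC(=O)[CH:4]=[CH2:1]>>C[N:5]1[CH2:9][C@H:4](C(N)=O)[CH2:1][C@@H:7]1C#N`

`C/[N+:5]([CH2-:9])=[CH:7]\C#N.CC(C)(C)[CH:4]=[CH2:1]>>CC(C)(C)[C@@H:4]1[CH2:9][N:5](C)[C@H:7](C#N)[CH2:1]1`

The two reactions shown share their class: either one, taken from left to right as drawn, is a 1,3-dipolar cycloaddition of an azomethine ylide to an alkene.

Notes for later. What stays the same in both reactions: the left-hand side holds the same azomethine ylide, with a methylene end at C9 carrying the formal negative charge, a methyl group and the formal positive charge on N5, and a cyano group on C7. Its partner in each reaction is a terminal alkene, with C1 as the bare methylene end and C4 carrying one substituent. The right-hand side is a single uncharged molecule, a saturated five-membered ring made of N5, C9, C4, C1 and C7.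

Bonds on the right that the left lacks, the same for both reactions: C7-C1 and C9-C4. The C1-C4 double bond drops to a single bond, the nitrogen-carbon double bond at C7 is single on the right, and the formal charges on C9 and N5 are gone.

The one change is the substituent on C4: a carbamoyl group in the carbamoyl member, a tert-butyl group in the tert-butyl member. It sits directly on an atom whose bonds change, on both sides: on the alkene carbon C4 at the left, on the ring carbon C4 between C9 and C1 at the right.

Lower means more negative or less positive, and a lower member is named only where the two differ by more than 1.0 kcal/mol; either member's reaction energy is a difference between the separate, relaxed molecules of the two sides: right-hand side less left-hand side; the same structures, those optimised at B3LYP-D3(BJ)/def2-SVP, are used at both levels; what is compared throughout is the electronic reaction energy in the gas phase.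

For the reaction energy at B3LYP/def2-SVP the calculation returns -51.3 kcal/mol for the carbamoyl member and -48.4 kcal/mol for the tert-butyl member; the difference comes to 2.9 kcal/mol, and the lower value belongs to the carbamoyl member.

At B3LYP-D3(BJ)/def2-SVP the carbamoyl member shows a reaction energy of -59.3 kcal/mol, the tert-butyl member one of -57.8 kcal/mol: the carbamoyl member is lower in reaction energy by 1.5 kcal/mol.

The difference, the tert-butyl member's reaction energy less the carbamoyl member's, is what a formal exchange would cost or give: the tert-butyl member's reaction forwards together with the carbamoyl member's backwards.

The step from B3LYP/def2-SVP to B3LYP-D3(BJ)/def2-SVP changes the reaction energy of the carbamoyl member by -8.0 kcal/mol and that of the tert-butyl member by -9.4 kcal/mol; that takes the difference from +2.9 kcal/mol to +1.5 kcal/mol: a change of 1.4 kcal/mol.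

Within the class (381 counted pairs from 354 reactions), one reaction energy shifts by 7.8 kcal/mol and a pair's difference by 0.7 kcal/mol (median sizes); in eight pairs out of ten the difference changes by 1.3 kcal/mol at most; a lower member can be named at B3LYP/def2-SVP in 302 pairs: at B3LYP-D3(BJ)/def2-SVP the same member is lower in 269, the other in 2, and the call is too close in 31; that count includes this pair.

For one more pair from the class, take the difference at B3LYP-D3(BJ)/def2-SVP to be its value at B3LYP/def2-SVP: within 1.3 kcal/mol of that value eight times out of ten; of the 302 ranked pairs the ranking survives in 269; single reaction energies are shifted at least twice as much, 7.8 kcal/mol against 0.7 kcal/mol in the median; the counts compare one setting with the other and give no verdict on either level.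

This pair's own difference changes by 1.4 kcal/mol between the two settings, outside the rule's 1.3 kcal/mol; the carbamoyl member stays the lower member, at B3LYP/def2-SVP and at B3LYP-D3(BJ)/def2-SVP.

How often such an estimate holds was counted on some computed cases of the class; for further cases it may hold less often.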